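The trifluoromethoxy member is drawn as `FC(F)(F)OC[C@:2]1([F:1])[N:3]=[N:9]1>>FC(F)(F)OC[C:2][F:1].[N:3]#[N:9]`, and the cyano member as `N#CC[C@:2]1([F:1])[N:3]=[N:9]1>>N#CC[C:2][F:1].[N:3]#[N:9]`. Each of the two reactions drawn here, read from left to right, is a loss of dinitrogen from a diazirine to a carbene.

Both reactions share one core and one set of broken bonds. Each reactant is a diazirine, a three-membered ring of one carbon and two nitrogen atoms, with the two nitrogens joined by a double bond. In both, the ring carbon C2 carries F1 and a methylene carbon outside the ring, while the ring atoms N3 and N9 carry no substituent. The bonds that break are C2-N3 and C2-N9, and no new bond forms between the labelled atoms as drawn. N3-N9, drawn double in the ring, is drawn triple in the product. The one group that differs stands on the methylene carbon: in the trifluoromethoxy member it is an oxygen bonded to a carbon with three fluorine atoms, and in the cyano member a carbon triple-bonded to nitrogen. That group is one atom removed from C2, and none of its own bonds changes as drawn. Each reaction gives dinitrogen, made up of N3 and N9, and a carbene whose C2 has two bonds, one to F1 and one to the methylene carbon.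

The kind of energy and the medium stay the same throughout: electronic energy, in the gas phase; the zero of both barriers is the reactant at its lowest located minimum; the geometries come from B3LYP-D3(BJ)/def2-SVP for both levels; two barriers that lie 1.0 kcal/mol or less apart count as too close to call. At B3LYP-D3(BJ)/def2-SVP the calculation gives 33.8 kcal/mol for the trifluoromethoxy member and 36.3 kcal/mol for the cyano member: the two lie 2.5 kcal/mol apart, and the trifluoromethoxy member has the lower barrier. At ωB97M-V/def2-TZVP the barrier is 33.6 kcal/mol for the trifluoromethoxy member and 36.7 kcal/mol for the cyano member, a gap of 3.1 kcal/mol with the trifluoromethoxy member as the lower. With the change of level the trifluoromethoxy member's barrier moves by -0.2 kcal/mol and the cyano member's by +0.4 kcal/mol; the gap between the two, counted as the cyano member's barrier less the trifluoromethoxy member's, changes from +2.5 kcal/mol to +3.1 kcal/mol, by 0.6 kcal/mol. Among 102 counted pairs that 78 reactions of the class form, the sizes of the moves have these medians: 0.6 kcal/mol for a barrier, 0.6 kcal/mol for a gap; for eight of ten gaps the move is 1.2 kcal/mol or less; counted over the 60 pairs whose gap is called at B3LYP-D3(BJ)/def2-SVP: the same order at ωB97M-V/def2-TZVP in 58, the other order in none, too close to call in 2; this pair is among those counted. When a further pair of the class is taken up, the gap at ωB97M-V/def2-TZVP is estimated as the gap at B3LYP-D3(BJ)/def2-SVP, plus or minus 1.2 kcal/mol in eight cases of ten; against a gap's 0.6 kcal/mol, a barrier's own median move is 0.6 kcal/mol: no more; none of these numbers says how accurate either level is. For this pair the gap's move is 0.6 kcal/mol: within the 1.2 kcal/mol of eight in ten; the order of the two holds, with the trifluoromethoxy member the lower at B3LYP-D3(BJ)/def2-SVP as at ωB97M-V/def2-TZVP.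

How often such an estimate holds was counted on some computed cases of the class; for further cases it may hold less often.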